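The bonds to be made and broken are named by the labels in `COC(=O)C[N:6]=[N+:8]=[N-:2].CCS(=O)(=O)[C:1]#[N:5]>>CCS(=O)(=O)[c:1]1[n:6](CC(=O)OC)[n:8][n:2][n:5]1`.

The step drawn here, read from left to right, is a 1,3-dipolar cycloaddition of an organic azide to a cyano group.

On the left stand two molecules. One is methyl azidoacetate, a methyl ester whose methylene carbon carries the azide chain N6, N8, N2, drawn with a plus charge on N8 and a minus charge on N2. The other is ethanesulfonyl cyanide, whose cyano carbon C1 is joined directly to the sulfur of an ethylsulfonyl group and is tied to N5 by a triple bond. On the right stands one molecule, built on a ring of five atoms: one carbon and four nitrogens.

N6-C1 is a new bond, from the azide nitrogen that carries the methylene group to the cyano carbon. N2-N5 is the other new bond, from the negatively charged end of the azide to the cyano nitrogen. These two bonds close the ring, which runs C1, N6, N8, N2, N5. No bond breaks as drawn. C1-N5 is drawn as a triple bond on the left and as a ring bond on the right. N6-N8 and N8-N2, drawn as double bonds on the left, are also ring bonds on the right. The plus and minus charges of the azide are gone from the drawing on the right. The ester arm on N6 and the sulfonyl group on C1 stand on neighbouring ring atoms.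

Throughout this class two molecules become one; the level is B3LYP-D3(BJ)/def2-SVP in the gas phase, for geometries and harmonic frequencies too; each reaction energy is the difference between the separate, relaxed molecules of the two sides: what the product side has, less what the reactant side has. This step's reaction energy: -45.7 kcal/mol in electronic energy, -41.3 kcal/mol with zero-point energy; the correction is +4.4 kcal/mol. Zero-point energy is what vibrations hold even at absolute zero, and the correction is its change from the reactant side to the product side; one molecule made from two has more vibrations than the two had together. Across all classes, over 30,156 computed steps in which two molecules become one (none larger than 28 non-hydrogen atoms), the correction has a median of +4.5 kcal/mol, and four in five lie between +3.4 kcal/mol and +5.6 kcal/mol; so the rule by the count of molecules reads, for a step of no known class: its electronic reaction energy plus 4.5 kcal/mol, with 1.1 kcal/mol as the margin. That count is mostly of cycloadditions, though, and a whole class of any kind can lie outside its margin. Among 31 counted steps of this class the median correction is +4.0 kcal/mol; +3.8 kcal/mol to +4.3 kcal/mol holds four in five; the step told here stands over that range. The reaction energy with zero-point energy of a further step of this class is estimated as its electronic reaction energy plus 4.0 kcal/mol, the margin being 0.3 kcal/mol, that range's farthest reach from its median, which covers at least four in five of the counted steps; such a margin covers the correction alone and says nothing of how accurate either reaction energy is. This step by the count of molecules: -41.2 kcal/mol, against -41.3 kcal/mol from the calculation, a gap of 0.1 kcal/mol, inside the count's margin of 1.1 kcal/mol. The class's rule yields -45.7 kcal/mol plus 4.0 kcal/mol, that is -41.7 kcal/mol, and leaves 0.4 kcal/mol to the computed -41.3 kcal/mol: outside the class's margin of 0.3 kcal/mol; on this step the rule by the count of molecules is the closer of the two.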